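Which bonds have to be made and broken in `C[C:3](=[O:2])[O:1][CH2:8][CH2:5]c1ncco1>>C[C:3]([OH:2])=[O:1].c1coc([CH:5]=[CH2:8])n1`?

The step drawn here, read from left to right, is an ester pyrolysis (syn elimination of an acid from a carboxylic or carbonic ester).

H5-O2 forms, while H5-C5 and C8-O1 break.

What is the starting molecule? It is `C[C:3](=[O:2])[O:1][CH2:8][CH2:5]c1ncco1`, an acetate ester whose alcohol part is a two-carbon chain ending in an oxazole ring. O1 is the ester's single-bonded oxygen, joined to C3 and to the methylene carbon C8. O2 is the carbonyl oxygen on C3, and C3 also bears a methyl group.

What sits at the carbons of the chain? C8 carries two hydrogens and is joined to C5. C5 is a methylene carbon too: it carries H5 and one further hydrogen, and its remaining bond goes to the ring carbon that stands between the ring nitrogen and the ring oxygen.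

What stands on the product side? One molecule is acetic acid, `C[C:3](=[O:1])[OH:2]`: H5 passes from C5 to O2, C3-O2 drops to a single bond, and O1-C3 rises to a double bond. The other is `[CH2:8]=[CH:5]c1ncco1`, an oxazole with a vinyl group on that same ring carbon, where C5-C8 rises to a double bond.

What links the reacting atoms between the two sides? H5, O2, C3, O1, C8 and C5 form a ring of six atoms at the transition state.

Each reaction energy is taken between the separate, relaxed molecules of the two sides; all energies are electronic energies in the gas phase; one set of geometries, optimised at B3LYP-D3(BJ)/def2-SVP, serves both levels.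

At B3LYP-D3(BJ)/def2-SVP this step's reaction energy is 17.4 kcal/mol; at B3LYP-D3(BJ)/def2-TZVP it is 12.1 kcal/mol; the shift is -5.3 kcal/mol.

Among the 220 steps counted for this class, shifts run from -6.3 kcal/mol to -4.7 kcal/mol in eight cases of ten, with a median of -5.3 kcal/mol; this step is among those counted and lies inside that span.

Given a further step of the class, take 5.3 kcal/mol off its reaction energy at B3LYP-D3(BJ)/def2-SVP to estimate the one at B3LYP-D3(BJ)/def2-TZVP, with a margin of 1.0 kcal/mol (how far that span reaches from its median); the margin tells how well the one level can stand in for the other in this class, not how accurate either is.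

Worked on this step, 17.4 kcal/mol less 5.3 kcal/mol makes 12.1 kcal/mol: the value at B3LYP-D3(BJ)/def2-TZVP, to the tenth.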